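In the reaction `C[C:4](C)=[CH:9]C#N.O=[C:6]=[NH:1]>>C[C:4]1(C)[C:6](=O)[NH:1][CH:9]1C#N`, two methyl groups sit on C4, a cyano group and a hydrogen sit on the neighbouring C9, and a hydrogen sits on N1, next to C6, which also carries a doubly bonded oxygen. A carbon-carbon bond forms, a carbon-nitrogen bond forms, a carbon-carbon double bond becomes a single bond and a carbon-nitrogen double bond becomes a single bond: this step and the other members of its class, steps that start from two molecules, taken from a public data set and computed anew, share this pattern of bonds. The class takes in which changing bonds share an atom and leaves out all else in a structure; in size the members go up to 10 non-hydrogen atoms.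

Which molecules meet here? One is `C[C:4](C)=[CH:9]C#N`, a nitrile whose carbon-carbon double bond joins C4 to C9. C4 carries no hydrogen, and C9 carries one. The other is `[NH:1]=[C:6]=O`, isocyanic acid, a chain of three heavy atoms with C6 in the middle, doubly bonded to N1 on one side and to oxygen on the other.

Which atoms become partners? C4 of the nitrile pairs with C6, and C9 pairs with N1. C4-C6 forms as the new carbon-carbon bond. C9-N1 forms as the new carbon-nitrogen bond. C4-C9 drops to a single bond, and N1-C6 drops to a single bond.

What shape do the reacting atoms take at the saddle point? There C4, C6, N1 and C9 form a ring of four atoms.

What is new in the product? `C[C:4]1(C)[C:6](=O)[NH:1][CH:9]1C#N` contains a ring of three carbons and one nitrogen. In it C4 is a quaternary carbon bearing the two methyl groups, C6 is a carbonyl carbon bonded to C4 and N1, N1 is an amide nitrogen bonded to C6 and C9, and C9 bears the cyano group.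

In this class two molecules meet at the saddle point; its barriers here are measured from the separated molecules, at B3LYP-D3(BJ)/def2-SVP, on that level's own geometries and harmonic frequencies, each gas ideal at 1 atm, 298.15 K. A free energy of activation holds more than the electronic barrier: the changes in zero-point energy and thermal enthalpy, and the entropy change times minus the temperature. This step's barrier is 45.2 kcal/mol in electronic energy and 58.7 kcal/mol in free energy: a correction of +13.5 kcal/mol. +12.7 kcal/mol is the entropy term by itself: where two molecules moved and turned freely, one unit does so at the saddle point, and the rest has become vibration. 82 of this class's steps give a median correction of +13.4 kcal/mol; their middle four fifths span +12.1 kcal/mol to +14.4 kcal/mol; the step told here lies inside that range. On a further step of the class add 13.4 kcal/mol to the electronic barrier and keep a margin of 1.3 kcal/mol: that held in at least four of five counted steps. For this step the sum is 58.6 kcal/mol, the computed barrier 58.7 kcal/mol: a gap of 0.1 kcal/mol, inside the margin.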